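Question: how does the dimethylamino group of `C=C(N=O)N(C)C` travel from carbon to nitrogen to give `C=C=[N+]([O-])N(C)C`, where on the path does the saddle point lie, and how high is it?

Start with the drawn structures. In the reactant `C[N:1](C)[C:9]([N:4]=[O:7])=[CH2:3]` the carbon C9 carries three things: the dimethylamino nitrogen N1, the nitroso nitrogen N4 with its oxygen O7, and the terminal methylene carbon C3 through a double bond. In the product `C[N:1](C)[N+:4]([O-:7])=[C:9]=[CH2:3]` the amino nitrogen N1 sits on N4, N4 bears a formal positive charge and O7 a formal negative one, and C9 stands between two double bonds. N1-N4 forms and N1-C9 breaks. N4-O7 drops to a single bond, and C9-N4 rises to a double bond. At the saddle point N1, C9 and N4 make up a three-membered ring, while O7 and C3 lie outside it.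

What would one expect from these structures alone? The forecaster reasoned, mistakenly, that the reactant is stabilised by conjugation of the amino lone pair through to the nitroso group; both groups sit on C9, so they are cross-conjugated and the lone pair spreads onto C3 instead. It thought the product a costly cumulene with separated charges, and it mistakenly pictured lone-pair repulsion across the new nitrogen-nitrogen bond, where the positively charged N4 in fact has no lone pair. The forecaster concluded that the step should cost energy and that the transition state would be late. The forecaster argued that the lone pair on the migrating nitrogen could reach N4 while the old bond was still partly in place, so N1-N4 should change before N1-C9. It pictured a single swing of one group, so the path would run in one stage. The forecaster judged that these energy arguments and the tight bridged arrangement should make the barrier high.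

Now follow the path from the reactant end. Two conventions are needed: barriers are counted from the minimum at the reactant end of the path; unless something else is named they are given in electronic energy, in the gas phase, at B3LYP-D3(BJ)/def2-SVP, and by bond order is meant the Wiberg bond order in the IAO basis. The thing to look at on the way up is the triangle, with its old side from N1 to C9 and its new side from N1 to N4. 49% into the stretch of the path in which the bonds change, the electronic energy at B3LYP-D3(BJ)/def2-SVP in the gas phase stands at 34.5 kcal/mol above the minimum at the reactant end of the path; N1-N4 is 2.13 Å long (bond order 0.19), N1-C9 is 1.59 Å long (0.90).

Where is the top? For the position of the saddle point, the transition state comes at 70% of the stretch of the path in which the bonds change. The climb to it comes out as a barrier of 74.5 kcal/mol in electronic energy above the minimum at the reactant end of the path at B3LYP-D3(BJ)/def2-SVP in the gas phase. A single-point energy on the same geometry yields a barrier of 81.5 kcal/mol in electronic energy above the minimum at the reactant end of the path at ωB97M-V/def2-TZVP//B3LYP-D3(BJ)/def2-SVP in the gas phase. On the height, the blind forecast of 40.0 kcal/mol for the barrier in electronic energy above the minimum at the reactant end of the path at B3LYP-D3(BJ)/def2-SVP in the gas phase came out 34.5 kcal/mol too low. The blind forecast that the transition state would be late does not hold: judged by how far the bond changes have come, the transition state is central.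

Beyond the top, look at the same two sides of the triangle once again. 76% into the stretch of the path in which the bonds change, the electronic energy at B3LYP-D3(BJ)/def2-SVP in the gas phase stands at 71.4 kcal/mol above the minimum at the reactant end of the path; N1-N4 is 1.96 Å long (bond order 0.45), N1-C9 is 2.12 Å long (0.15).

Do the bonds change in separate phases? Regarding the form of the path, the blind forecast that the path would run in one stage holds: along the path the bonds change in one stage. As to the sequence of the two sides, the forecast that N1-N4 would change before N1-C9 along the path meets numbers that point both ways: on the way up N1-N4 has begun to form while N1-C9 is largely intact, but beyond the top the numbers lean against the forecast and put N1-C9 ahead, though not by enough on every measure for a firm call.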